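Here is the starting drawing on the board, `O=CO[N@@H+:9]1[C-:5]=[N:8]1`, the one species that enters the first reaction. Next to it stand `[O:10]=[CH2:4]` and `N/C=[N:11]\[CH:7]=O`, the two molecules that enter the second reaction.

Read the lone species with care. It is a ring of three atoms: N9, C5 and N8. N9 carries a hydrogen, a positive formal charge and, outside the ring, an oxygen, and that oxygen holds a formyl group. C5 carries a negative formal charge and is joined to N8 by a double bond. A single bond links each of these two atoms to N9. You will find no hydrogen on C5 and none on N8.

Now the two partners. Formaldehyde is a carbon, C4, with two hydrogens, joined to O10 by a double bond. Its partner is an open chain: an amino group on a carbon, that carbon joined by a double bond to N11, and N11 joined by a single bond to C7, the carbon of a formyl group. Neither molecule bears a ring or a formal charge.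

What does the three-membered ring do? It opens, and you get `O=CO[NH:9][C:5]#[N:8]`. N9-N8 breaks. C5-N8 rises to a triple bond. N9-C5 is drawn single on both sides. Trace N8 through the arrow: it starts with bonds to two ring partners and ends bonded to C5 alone. C5 and N8 now make up a cyano group on N9. N9 keeps its hydrogen and its oxygen, and the formyl group stays on that oxygen. Both formal charges are gone. At the transition state the reacting atoms form a ring of three atoms, N9, C5 and N8.

And where do the two partners end? They end as `N/C=[N:11]/[CH2:4][O:10][CH:7]=O`, one open chain. C4-N11 forms, and C7-O10 forms. C7-N11 breaks. C4-O10 drops to a single bond. Read the product from its left end: the amino group, its carbon, the double bond to N11, then C4, now a methylene link, then O10, then C7 with its formyl oxygen. The formyl carbon C7 began on a nitrogen and ends on an oxygen. The carbon of formaldehyde ends between N11 and O10. At the transition state the reacting atoms C4, O10, C7 and N11 form a ring of four atoms.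

Put the two accounts side by side, and give them short names: the first reaction is a ring opening, the second reaction a formyl transfer from nitrogen to oxygen. They share no molecule. You can check that nothing leaves either arrow: every atom on the left stands again on the right, and each reaction ends as one molecule. Each also holds a formyl group at both ends of its arrow. In the ring opening that group stays where it is and takes no part in the bond changes, while in the formyl transfer its carbon is one of the atoms that change partners. The ring opening destroys a ring that the drawing already holds. The formyl transfer has its ring of four atoms at the transition state alone and has open chains at both ends. In the ring opening one bond breaks and none forms, whereas in the formyl transfer two bonds form and one breaks. The ring opening starts with formal charges and ends without them, and the formyl transfer has none at either end. The amino group of the formyl transfer has no counterpart in the ring opening.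

Count what stands on the left of each arrow, and check which atoms change their bonds: the second reaction starts from two molecules, the first reaction from one; in neither is a hydrogen among the atoms whose bonds form or break.

All barriers here stand at ωB97M-V/def2-TZVP on geometries from B3LYP-D3(BJ)/def2-SVP in the gas phase; the first reaction's barriers are counted from the minimum at the reactant end of the path, the second's from the separated molecules. Temperature 298.15 K; zero-point and thermal terms from a frequency calculation at B3LYP-D3(BJ)/def2-SVP.

The barrier of the first reaction, kind by kind, in kcal/mol: 15.0 (electronic energy), 13.5 (with zero-point energy), 13.7 (enthalpy), 13.3 (free energy, harmonic, 1 atm), 13.2 (free energy, low modes after Grimme, 1 M).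

The barrier of the second reaction, kind by kind, in kcal/mol: 22.6 (electronic energy), 25.5 (with zero-point energy), 24.1 (enthalpy), 37.0 (free energy, harmonic, 1 atm), 35.2 (free energy, low modes after Grimme, 1 M).

One species enters the ring opening, and two molecules enter the formyl transfer. From 1 atm to 1 M: the second reaction's free-energy barrier, in which two molecules become one saddle point, falls by 1.9 kcal/mol at 298.15 K (RT ln 24.46); the first reaction's, in which one species goes in, stays as it is. Apart from the standard state, the last step moves the first reaction's barrier by about -0.1 and the second's by about 0.0 kcal/mol: the low modes' treatment after Grimme.

Set the ring opening beside the formyl transfer: in electronic energy the second reaction's barrier is the higher by 7.6 kcal/mol, in free energy (low modes after Grimme, 1 M) by 22.0 kcal/mol: the gap has grown by 14.4 kcal/mol.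

Keep in view the one ring with its two formal charges and the pair of neutral molecules.

Zero-point energy gives -4.4, the step to enthalpy +1.6, the step to free energy -13.3 and the last step +1.7 kcal/mol to the first reaction's barrier less the second's: in sum -14.4 kcal/mol, from -7.6 kcal/mol in electronic energy to -22.0 kcal/mol in free energy (low modes after Grimme, 1 M); a plus raises the first reaction's barrier against the second's.

The largest of the four parts is that of the step to free energy; the step to free energy and the last step pull against each other.

Look once more at the drawings, the ring that opens and the two partners that meet: from enthalpy to free energy (harmonic, 1 atm) the second reaction's barrier shifts by +12.9 and the first reaction's by -0.4 kcal/mol; 13.3 kcal/mol lies between the two steps, and the higher one is the second reaction's.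

One species goes into the ring opening, and it is still one structure at its saddle point. The first reaction: translation 0.0, rotation -0.1, vibrations -0.3 kcal/mol: together the step of -0.4 kcal/mol from enthalpy to free energy (harmonic, 1 atm).

Formaldehyde and its partner are two molecules at the start and one structure at the saddle point, where C4-N11 and C7-O10 are the bonds that form. The second reaction: translation +10.5, rotation +4.1, vibrations -1.7 kcal/mol: together the step of +12.9 kcal/mol from enthalpy to free energy (harmonic, 1 atm).

Line up the lone species and the pair of partners on the board: of the two steps from enthalpy to free energy, the motion of whole molecules (translation and rotation) gives +14.6 in the second reaction and -0.1 kcal/mol in the first reaction: in the second reaction the vibrations give back a part of what the lost motion costs.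

For our own pair, the ring opening and the formyl transfer, as in 100 of 100 pairs of this kind, the reaction from two molecules has the higher step from enthalpy to free energy.

At the saddle point the two partners are one structure: what were free motions of two whole molecules are vibrations of one; that costs entropy, and so free energy at 298.15 K.

Turn now to the ring opening and the formyl transfer once more: zero-point energy shifts the first reaction's barrier by -1.5 and the second reaction's by +2.9 kcal/mol; 4.4 kcal/mol lies between the two steps, and the lower one is the first reaction's.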